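Notes to self on a pair that differs in one group. Reading the drawn structures: `C[C@:5](O)([O:3]O)[CH:7]=[O:6]` is the hydroxy member and `C[C@:5](O)([O:3]N)[CH:7]=[O:6]` the amino member. C5 is a quaternary carbon carrying a methyl group, a hydroxy group, O3 and the aldehyde carbon C7, and C7 is double-bonded to O6. The group that varies sits on O3, an atom that trades one bond for another, and it is therefore one atom away from both C5 and C7. In each member C7-O3 forms, C5-O6 forms and C5-O3 breaks, while C7-O6 drops to a single bond. The product has a three-membered ring of C5, O6 and C7, with O3 now attached at C7: `C[C@:5](O)([O:3]O)[CH:7]=[O:6]>>C[C@@:5]1(O)[O:6][C@H:7]1[O:3]O` and `C[C@:5](O)([O:3]N)[CH:7]=[O:6]>>C[C@@:5]1(O)[O:6][C@H:7]1[O:3]N`.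

What would one expect from the structures alone? The forecaster pictured O3 bridging C5 and C7 midway, carrying negative character. It reasoned that an oxygen attached to a second oxygen should be a better leaving group than one attached to nitrogen. The forecaster thought the bond from C5 to the hydroperoxy oxygen would stretch more readily, and that the charge would be better accommodated there. The forecaster expected the hydroxy member to have the lower barrier, by a moderate margin.

Convention for the energies: the level is ωB97M-V/def2-TZVP//B3LYP-D3(BJ)/def2-SVP in the gas phase and the energies are given in electronic energy, unless something else is named; a barrier is counted from the minimum at the reactant end of the path. On the order of the two barriers, the blind forecast that the hydroxy member would have the lower barrier holds: the barrier in electronic energy above the minimum at the reactant end of the path at ωB97M-V/def2-TZVP//B3LYP-D3(BJ)/def2-SVP in the gas phase for the amino member, 55.0 kcal/mol, is higher than that for the hydroxy member, 52.6 kcal/mol. As for the size of the difference, the blind forecast of 3.0 kcal/mol for the gap by which the hydroxy member would lie below the other, both barriers taken in electronic energy above the minimum at the reactant end of the path at ωB97M-V/def2-TZVP//B3LYP-D3(BJ)/def2-SVP in the gas phase, came out 0.6 kcal/mol too large, which counts as a hit. Stated directly from the calculation, the barrier in electronic energy above the minimum at the reactant end of the path at ωB97M-V/def2-TZVP//B3LYP-D3(BJ)/def2-SVP in the gas phase of the hydroxy member lies 2.4 kcal/mol below that of the amino member.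

Now the transition states, where the reacting atoms form a ring of four atoms in each member. A note on terms: by bond order is meant the Wiberg bond order in the IAO basis, at B3LYP-D3(BJ)/def2-SVP. The varied group sits on O3. The bond to ask about at the start is the one O3 gives up. In the hydroxy case, at the transition state of the hydroxy member, C7-O3 is less advanced than C5-O3, and at the transition state of the hydroxy member, C7-O3 is further along than C5-O6. For the other one, C5-O3 is further along than C7-O3 at the transition state of the amino member, and at the transition state of the amino member, C7-O3 is further along than C5-O6. Along the path, the transition state is central in both members. Side by side, the two members are about the same in the mean share of their change in bond order that the three forming and breaking bonds have made, the share of its change in bond order that C7-O3 has made, the share of its change in bond order that C5-O6 has made, the share of its change in bond order that C5-O3 has made and the synchronicity, all at the transition state. Where the step ends: the reaction energy in electronic energy between the minima at the two ends of the path at ωB97M-V/def2-TZVP//B3LYP-D3(BJ)/def2-SVP in the gas phase for the amino member, 16.6 kcal/mol, and that for the hydroxy member, 17.4 kcal/mol, are about the same.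

Finally, a look at the geometry's own level. The hydroxy member has a 51.4 kcal/mol barrier in electronic energy above the minimum at the reactant end of the path at B3LYP-D3(BJ)/def2-SVP in the gas phase for the hydroxy member. The amino member has a 52.8 kcal/mol barrier in electronic energy above the minimum at the reactant end of the path at B3LYP-D3(BJ)/def2-SVP in the gas phase for the amino member.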